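How high is the barrier of this step, and how much does that number depend on the level of theory?

Begin with the ring of atoms in which the bonds change, and for that, look at the reaction as drawn: `C/[CH:8]=[CH:1]/[CH:4]=[CH2:6].CC(C)OC[CH:9]=[O:3]>>CC(C)OC[C@@H:9]1[C@H:8](C)[CH:1]=[CH:4][CH2:6][O:3]1`. At the saddle point the reacting atoms form a ring of six atoms, C8, C1, C4, C6, O3 and C9, and the transition state is endo. The step drawn here, read from left to right, is a hetero-Diels-Alder reaction of a diene with a heterodienophile.

Now walk around that ring, reading from the structures. C8 carries the methyl group, and C6 is the methylene end of the chain. C9 is the carbonyl carbon, bearing the side chain with the ether oxygen, and O3 is its oxygen. Two bonds form, C8-C9 and C6-O3. C1-C4 rises to a double bond. C8-C1 and C4-C6 each drop to a single bond, and C9-O3 drops to a single bond as well.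

The saddle point and the minima on both sides were optimised at B3LYP-D3(BJ)/def2-SVP. Every other level here is a single point on those geometries. Three questions are open. How high is the barrier at the geometry's own level? What do the other levels give for the same structures? And how far does each stand from that first value? The setting, unless another is named: electronic energy, B3LYP-D3(BJ)/def2-SVP, the gas phase, with a barrier measured from the separated molecules.

Taking the saddle point level by level, one set of structures, the saddle point and the minima on both sides as optimised at B3LYP-D3(BJ)/def2-SVP, gives a barrier in electronic energy above the separated molecules in the gas phase of 19.4 kcal/mol at B3LYP-D3(BJ)/def2-SVP, 18.8 kcal/mol at B3LYP-D3(BJ)/6-31G(d), 23.8 kcal/mol at B3LYP-D3(BJ)/def2-TZVP, 25.3 kcal/mol at M06-2X/def2-TZVP, 17.7 kcal/mol at PBE0-D3(BJ)/def2-SVP and 25.4 kcal/mol at ωB97X-D/6-311+G(d,p).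

Now the reaction energies. For the step as drawn, the calculation finds a -26.4 kcal/mol reaction energy in electronic energy between the separate, relaxed molecules of the two sides at B3LYP-D3(BJ)/def2-SVP in the gas phase. Two levels keep the name of the geometry's functional and carry another basis set: one yields a -25.8 kcal/mol reaction energy in electronic energy between the separate, relaxed molecules of the two sides at B3LYP-D3(BJ)/6-31G(d)//B3LYP-D3(BJ)/def2-SVP in the gas phase, the other a -18.3 kcal/mol reaction energy in electronic energy between the separate, relaxed molecules of the two sides at B3LYP-D3(BJ)/def2-TZVP//B3LYP-D3(BJ)/def2-SVP in the gas phase. The remaining three carry other functionals. The first of them returns a -34.5 kcal/mol reaction energy in electronic energy between the separate, relaxed molecules of the two sides at PBE0-D3(BJ)/def2-SVP//B3LYP-D3(BJ)/def2-SVP in the gas phase, and the next returns a -26.8 kcal/mol reaction energy in electronic energy between the separate, relaxed molecules of the two sides at M06-2X/def2-TZVP//B3LYP-D3(BJ)/def2-SVP in the gas phase. The series closes with a -25.8 kcal/mol reaction energy in electronic energy between the separate, relaxed molecules of the two sides at ωB97X-D/6-311+G(d,p)//B3LYP-D3(BJ)/def2-SVP in the gas phase.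

Back to the saddle point, for the third question, with the levels in the same order. Starting with the basis sets, with B3LYP-D3(BJ)/def2-SVP as the reference, B3LYP-D3(BJ)/6-31G(d)//B3LYP-D3(BJ)/def2-SVP moves the barrier, counted from the separated molecules, by no more than 0.6 kcal/mol, in electronic energy in the gas phase: the two values count as about the same. For the other basis set, with B3LYP-D3(BJ)/def2-SVP as the reference, B3LYP-D3(BJ)/def2-TZVP//B3LYP-D3(BJ)/def2-SVP gives a barrier, counted from the separated molecules, that is 4.4 kcal/mol higher, in electronic energy in the gas phase. Turning to the other functionals, with B3LYP-D3(BJ)/def2-SVP as the reference, PBE0-D3(BJ)/def2-SVP//B3LYP-D3(BJ)/def2-SVP gives a barrier, counted from the separated molecules, that is 1.7 kcal/mol lower, in electronic energy in the gas phase. Next in the series, with B3LYP-D3(BJ)/def2-SVP as the reference, M06-2X/def2-TZVP//B3LYP-D3(BJ)/def2-SVP gives a barrier, counted from the separated molecules, that is 5.9 kcal/mol higher, in electronic energy in the gas phase. And at the end of the series, with B3LYP-D3(BJ)/def2-SVP as the reference, ωB97X-D/6-311+G(d,p)//B3LYP-D3(BJ)/def2-SVP gives a barrier, counted from the separated molecules, that is 6.0 kcal/mol higher, in electronic energy in the gas phase.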